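Which of the two orientations in which `[N-:5]=[N+:4]=[O:2]` can add across `CC(=O)N(C)C[C:9]#[CH:7]` has the lower barrier?

Nitrous oxide is a chain of three atoms, N5, N4 and O2. It is drawn with a minus sign on the end atom N5 and a plus sign on the central atom N4, and O2 at the other end carries no sign. The alkyne has a triple bond between C7 and C9. C7 is the terminal carbon and bears a hydrogen. C9 bears a methylene group, and that methylene leads to the amide nitrogen, which also carries a methyl group and an acetyl group. The amide group stands on neither alkyne carbon.

The two ends of the chain, O2 and N5, must bond to the two alkyne carbons, and there are two ways to pair them. On the path called substituted carbon at oxygen, O2-C9 forms and N5-C7 forms: `[N-:5]=[N+:4]=[O:2].CC(=O)N(C)C[C:9]#[CH:7]>>CC(=O)N(C)C[c:9]1[o:2][n:4][n:5][cH:7]1`. On the path called substituted carbon at nitrogen, O2-C7 forms and N5-C9 forms: `[N-:5]=[N+:4]=[O:2].CC(=O)N(C)C[C:9]#[CH:7]>>CC(=O)N(C)C[c:9]1[n:5][n:4][o:2][cH:7]1`. Each path closes a five-membered ring. The ring of `CC(=O)N(C)C[c:9]1[cH:7][n:5][n:4][o:2]1` has C9 next to O2, and the ring of `CC(=O)N(C)C[c:9]1[cH:7][o:2][n:4][n:5]1` has C9 next to N5. In both rings N4 stands between O2 and N5, and the methylene group stays on C9.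

The forecaster reasoned, probably mistakenly, that N5 would be the nucleophilic end of the dipole and that O2 would be the weaker terminus; in nitrous oxide the nucleophilic end is usually taken to be the oxygen. It reasoned that the unoccupied orbital of the alkyne should have its larger lobe on C7 and that C9 should carry positive character more readily. The forecaster expected that pairing N5 with C7 would place that positive character on C9. The reverse pairing should give a less stabilized transition state. The forecaster expected that the substituted carbon at oxygen path would have the lower barrier.

The setting, unless another is named: electronic energy, ωB97M-V/def2-TZVP//B3LYP-D3(BJ)/def2-SVP, the gas phase, with a barrier measured from the separated molecules. The blind forecast that the substituted carbon at oxygen path would have the lower barrier does not hold: the barrier in electronic energy above the separated molecules at ωB97M-V/def2-TZVP//B3LYP-D3(BJ)/def2-SVP in the gas phase on the substituted carbon at nitrogen path, 27.5 kcal/mol, and that on the substituted carbon at oxygen path, 27.3 kcal/mol, are about the same.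

Next come the two saddle points, each with a ring of five reacting atoms. The charges are IAO charges and the bond orders are of Wiberg's kind, in the IAO basis, at B3LYP-D3(BJ)/def2-SVP. The same question goes to both paths: how much of the two new bonds exists at the saddle point? On average the two forming bonds stand at 27% of their change in bond order at the transition state of the substituted carbon at oxygen path, and on average the two forming bonds stand at 27% of their change in bond order at the transition state of the substituted carbon at nitrogen path. The transition state is early in both paths. How evenly do the two new bonds grow within each path? The synchronicity at the transition state of the substituted carbon at oxygen path, 0.83, is smaller than that at the transition state of the substituted carbon at nitrogen path, 0.91.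

Now the gap between the two barriers. The barrier in electronic energy above the separated molecules at ωB97M-V/def2-TZVP//B3LYP-D3(BJ)/def2-SVP in the gas phase of the substituted carbon at oxygen path and that of the substituted carbon at nitrogen path lie 0.2 kcal/mol apart, which counts as about the same. The substituted carbon at oxygen path and the substituted carbon at nitrogen path lie too close to name a winner.

What sets the two saddle points apart? Charges are the next question, beginning with the oxygen. The charge on O2 at the transition state of the substituted carbon at nitrogen path, -0.26 e, is more positive than that at the transition state of the substituted carbon at oxygen path, -0.29 e. The carbons and the terminal nitrogen complete the account. The optimised structure on the oxygen path has a charge of -0.14 e on N5 at the transition state of the substituted carbon at oxygen path, a charge of 0.01 e on C9 and a charge of -0.21 e on C7. The optimised structure on the nitrogen path has a charge of -0.16 e on N5 at the transition state of the substituted carbon at nitrogen path, a charge of -0.16 e on C7 and a charge of -0.04 e on C9.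

The two products differ in the place of the oxygen in the ring, and the overall change remains to be stated. The reaction energy in electronic energy between the separate, relaxed molecules of the two sides at ωB97M-V/def2-TZVP//B3LYP-D3(BJ)/def2-SVP in the gas phase on the substituted carbon at nitrogen path, -48.4 kcal/mol, and that on the substituted carbon at oxygen path, -47.9 kcal/mol, are about the same. A second pair of barriers stands beside the first. The barrier in electronic energy above the separated molecules at B3LYP-D3(BJ)/def2-SVP in the gas phase on the substituted carbon at nitrogen path, 22.2 kcal/mol, and that on the substituted carbon at oxygen path, 21.8 kcal/mol, are about the same.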